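The bonds to be made and broken can be read from the labels of the reaction as drawn: `CC(=O)[N-:6][N+:3](C)=[CH2:4].COC(=O)O[CH:5]=[CH2:2]>>COC(=O)O[C@H:5]1[CH2:4][N:3](C)[N:6](C(C)=O)[CH2:2]1`. The step drawn here, read from left to right, is a 1,3-dipolar cycloaddition of an azomethine imine to an alkene. Two bonds form, C4-C5 and N6-C2. No bond breaks outright: C4-N3 drops to a single bond, and C5-C2 drops to a single bond. No hydrogen moves and no atom leaves, so two molecules become one.

Take the azomethine imine. Its reacting part is a row of three atoms: C4, N3 and N6. C4 is a methylene end, a carbon with two hydrogens, double-bonded to N3. N3 carries the formal positive charge and a methyl group. N6, bonded to N3, carries the formal negative charge and an acetyl group, whose carbonyl carbon is attached directly to N6.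

Now the alkene. C2 is its bare end, a methylene with two hydrogens. C5 bears one hydrogen and an oxygen. That oxygen leads on to a carbonyl carbon capped by a methoxy group, and the whole substituent is a methyl carbonate.

The labels pair the ends crosswise: the methylene carbon C4 joins C5, the carbon with the oxygen substituent, and the acylated nitrogen N6 joins the bare end C2.

What is new in the product is a saturated five-membered ring with two neighbouring nitrogens, and neither nitrogen carries a formal charge as drawn. C5 is now a stereocentre, drawn as a single configuration, and it holds the methyl carbonate on the ring.

The geometries come from B3LYP-D3(BJ)/def2-SVP; the barriers, electronic energies in the gas phase, count from the separated molecules. The path computed for this step runs through the exo saddle point. This step's barrier is 7.2 kcal/mol at B3LYP-D3(BJ)/def2-SVP and 12.9 kcal/mol at ωB97M-V/def2-TZVP: it moves by +5.7 kcal/mol. Of its class 95 steps are computed alike: for them that move has a median of +5.7 kcal/mol, and eight of ten lie between +5.0 kcal/mol and +7.1 kcal/mol: this step lies inside that span. The barrier at B3LYP-D3(BJ)/def2-SVP with the class's median added came within 1.4 kcal/mol of the barrier at ωB97M-V/def2-TZVP in eight of ten or more of these steps: allow for as much on a next step of the class. For this step too the sum came within the allowance: 12.9 kcal/mol, 0.0 kcal/mol from its barrier at ωB97M-V/def2-TZVP.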